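How high is the barrier of this step, and what margin do I keep on a further step of its class?

Start from the groups on the labelled atoms of `O=[C:1]1[CH2:8]/[C:4](=C/c2ncco2)[O:6]1>>O=[C:1]=[O:6].C(c1ncco1)=[C:4]=[CH2:8]`: C4 carries an exocyclic double bond to a methine carbon, and that carbon bears an oxazole ring through the ring carbon between its nitrogen and its oxygen. The step drawn here, read from left to right, is a loss of carbon dioxide from a 4-alkylidene beta-lactone to an allene. The reactant's ring has four members: C1, C8, C4 and O6. C1 bears the carbonyl oxygen and is bonded to O6 and C8, C8 is a methylene group with two hydrogens, and O6 links C1 to C4. Two bonds of this ring break, C8-C1 and O6-C4, and they stand opposite each other in it. The other two ring bonds each become part of a product. C1-O6 rises to a double bond, giving carbon dioxide, `O=[C:1]=[O:6]`, where C1 now bears two double bonds to oxygen. C8-C4 rises to a double bond, giving the allene `[CH2:8]=[C:4]=Cc1ncco1`, where C4 now bears two double bonds, one to C8 and one to the methine carbon.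

B3LYP-D3(BJ)/def2-SVP, gas phase, for energies, geometries and harmonic frequencies alike; in this class one molecule passes through the saddle point, and both barriers count from the reactant at its lowest located minimum. Zero-point energy is what a molecule's vibrations keep at absolute zero; a barrier takes in its change from starting point to saddle point. This step has an electronic barrier of 51.7 kcal/mol; with zero-point energy it stands at 48.4 kcal/mol: a correction of -3.3 kcal/mol. 60 steps counted for the class: a median correction of -3.0 kcal/mol, four in five between -3.3 kcal/mol and -2.7 kcal/mol; this step's correction lies at the lower end of that range. Taking 3.0 kcal/mol off the electronic barrier of each of these steps gave the one with zero-point energy to within 0.3 kcal/mol in at least four cases in five: the margin to keep. The rule's answer for this step is 48.7 kcal/mol, the calculated barrier 48.4 kcal/mol; they part by 0.3 kcal/mol: inside the margin.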